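`C[Se@@:3](=[O:5])[CH2:9]/[CH:8]=[CH:6]/c1ccccn1`

In the reactant, a methyl group and a doubly bonded oxygen, O5, sit on the selenium atom Se3, a methylene carbon, C9, links Se3 to the alkene carbons C8 and C6, and a pyridine ring sits on C6, bound through the ring carbon next to the nitrogen: `C[Se@@:3](=[O:5])[CH2:9]/[CH:8]=[CH:6]/c1ccccn1>>C[Se:3][O:5][C@@H:6](c1ccccn1)[CH:8]=[CH2:9]`.

As drawn, from left to right, this step is a [2,3]-sigmatropic rearrangement of an allylic sulfoxide or selenoxide (the Mislow-Evans type).

The reactant is an allylic selenoxide, with a stereocentre at Se3 as drawn and a trans alkene between C6 and C8. The product is an allyl ester of a selenenic acid. Its oxygen O5 sits on C6, which also carries the pyridine ring and one hydrogen and is a stereocentre as drawn, and C8 and C9 make up a terminal vinyl group. New on the product side is C6-O5, which forms between the oxygen and the ring-bearing carbon. Gone is C9-Se3, which breaks. Se3-O5 drops to a single bond, C6-C8 drops to a single bond, and C8-C9 rises to a double bond. At the transition state, Se3, O5, C6, C8 and C9 form a ring of five atoms.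

Both levels are run on one set of geometries, from B3LYP-D3(BJ)/def2-SVP; by reaction energy is meant the difference between the reactant and the product, each at its lowest located minimum; electronic energies in the gas phase are used throughout.

From B3LYP-D3(BJ)/def2-SVP to B3LYP-D3(BJ)/def2-TZVP this step's reaction energy goes from -12.1 kcal/mol to -5.6 kcal/mol: the reaction energy shifts by +6.5 kcal/mol.

Among the 139 steps counted for this class, the shift has its median at +11.6 kcal/mol; +6.5 kcal/mol to +13.0 kcal/mol holds eight of ten; this step is among those counted and lies at the lower end of that span.

As to a further step of the class, its reaction energy at B3LYP-D3(BJ)/def2-SVP plus 11.6 kcal/mol stands for the one at B3LYP-D3(BJ)/def2-TZVP, give or take 5.1 kcal/mol, as far as that span reaches from the median; what the margin covers is the shift's spread among the counted steps, not the error of either level.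

Worked on this step, -12.1 kcal/mol plus 11.6 kcal/mol makes -0.5 kcal/mol; the value computed at B3LYP-D3(BJ)/def2-TZVP is -5.6 kcal/mol, 5.1 kcal/mol away, inside the margin.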